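The bonds to make and break are named by the atom labels of this reaction: `[CH:6]#[N+:3][NH-:9].COB(OC)[CH:8]=[CH2:4]>>COB(OC)[C@@H:8]1[NH:9][N:3]=[CH:6][CH2:4]1`. As drawn, from left to right, this step is a 1,3-dipolar cycloaddition of a nitrile imine to an alkene.

The nitrile imine `[CH:6]#[N+:3][NH-:9]` is a chain of three heavy atoms, C6, N3 and N9. C6 carries one hydrogen and is triple-bonded to N3. N3 carries the formal positive charge, and N9 carries the formal negative charge and one hydrogen. Hydrogen is all that sits on the two ends of this chain.

The alkene `[CH2:4]=[CH:8]B(OC)OC` has its double bond between C8 and C4. C4 is a bare methylene end with two hydrogens. C8 carries one hydrogen and a boron atom, and that boron carries two methoxy groups. The boron group is the one substituent other than hydrogen on any of the four atoms that take up new bonds.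

The labels pair the ends: C6 of the nitrile imine meets C4, the methylene end, and N9 meets C8, the carbon with boron on it. The new bond C6-C4 forms and the new bond N9-C8 forms. C6-N3 drops to a double bond, and C4-C8 drops to a single bond. N3-N9 is drawn as a single bond on both sides.

What is new in `COB(OC)[C@H:8]1[CH2:4][CH:6]=[N:3][NH:9]1` is a five-membered ring holding C8, N9, N3, C6 and C4, with the formal charges gone. N9 now bears its hydrogen as a neutral ring nitrogen, and C8 is a stereocentre bearing hydrogen and the intact boron group.

Electronic energies in the gas phase, barriers from the complex of the two partners; both levels on geometries from B3LYP-D3(BJ)/def2-SVP. The two molecules first bind to a complex that lies 6.5 kcal/mol below them at B3LYP-D3(BJ)/def2-SVP; from the separated molecules the saddle point stands at 0.7 kcal/mol: the barriers here count from the complex, where the climb starts. One caution: in a basis of this size each partner borrows the other's basis functions once the two are close, which lowers the complex and the transition state by a few kcal/mol against the separated molecules (basis-set superposition). This step's barrier is 7.2 kcal/mol at B3LYP-D3(BJ)/def2-SVP and 8.3 kcal/mol at ωB97M-V/def2-TZVP: it moves by +1.1 kcal/mol. The class's own record, 285 steps computed alike: a median move of +1.8 kcal/mol, eight of ten from +0.5 kcal/mol to +3.1 kcal/mol: this step lies inside that span. In eight of ten or more of these steps the class's median, added to the barrier at B3LYP-D3(BJ)/def2-SVP, gave the barrier at ωB97M-V/def2-TZVP to within 1.3 kcal/mol: on a next step of the class computed alike allow for that much. For this step too the sum came within the allowance: 9.0 kcal/mol, 0.7 kcal/mol from its barrier at ωB97M-V/def2-TZVP; with nothing added the two barriers lie 1.1 kcal/mol apart; this step is itself among the 285 steps counted.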